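Question: how does the addition of `CC(=O)O` to `NN=C=O` run along its path, where does the transition state lie, and how high is the barrier?

Begin with the groups on the reacting atoms. In the acid `C[C:7](O)=[O:9]`, C7 carries a methyl group and a hydroxyl group and is doubly bonded to O9. In the second partner `N[N:1]=[C:4]=O`, N1 carries an amino group and is doubly bonded to C4, and C4 holds a further double bond to an oxygen atom outside the reacting set. The product `C[C@@:7]1(O)[O:9][C:4](=O)[N:1]1N` is a ring of four atoms: C7, O9, C4 and N1. Two new bonds are needed. C7-N1 forms, and O9-C4 forms. C7-O9 drops to a single bond, and N1-C4 drops to a single bond. No bond is broken outright, and the reacting atoms at the transition state make a ring of four.

Now the reasoning from the structures alone. The forecaster judged C4 to be the most electrophilic site, since it stands between two heteroatoms. It reasoned that O9 is the most nucleophilic site of the acid. The forecaster therefore expected O9 to reach for C4 first, with positive charge building on C7 and negative charge on N1. It thought that N1 would close onto C7 only once this polarisation had developed, so that the path would show two stages through one transition state. For the barrier, the forecaster argued that ring closure and charge separation without a catalyst should be costly, and that the amino and hydroxyl groups should ease the cost. The forecaster reasoned that the saddle point would carry bonding between O9 and C4 but not yet between C7 and N1, and it guessed a central position for it.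

Two conventions come before the numbers. For the energies, what follows is electronic energy at B3LYP-D3(BJ)/def2-SVP in the gas phase wherever nothing else is named, with each barrier counted from the complex of the two partners. For the bonds, the bond orders are of Wiberg's kind, in the IAO basis.

The walk begins at the reactant end, where the thing to look at is the distance across each of the two gaps: 3% into the stretch of the path in which the bonds change, the electronic energy at B3LYP-D3(BJ)/def2-SVP in the gas phase stands at 17.9 kcal/mol above the complex of the two partners; C7-N1 is 2.52 Å long (bond order 0.02), O9-C4 is 2.18 Å long (0.10).

Where does the top lie? The calculation gives a 28.5 kcal/mol barrier in electronic energy above the complex of the two partners at B3LYP-D3(BJ)/def2-SVP in the gas phase. Beside it, on the same geometry, stands a 27.1 kcal/mol barrier in electronic energy above the complex of the two partners at ωB97M-V/def2-TZVP//B3LYP-D3(BJ)/def2-SVP in the gas phase. On the height, the blind forecast of 31.0 kcal/mol for the barrier in electronic energy above the complex of the two partners at B3LYP-D3(BJ)/def2-SVP in the gas phase came out 2.5 kcal/mol too high. On the position, the blind forecast that the transition state would be central does not hold: judged by how far the bond changes have come, the transition state is early.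

Do the two new bonds change one by one? On the sequence, the forecast that O9-C4 would change before C7-N1 along the path has the numbers leaning in its favour: near both ends of the path they put O9-C4 ahead, though not by enough on every measure for a firm call. On the shape of the path, the forecast that the path would run in two stages does not hold: the path has a single stage.

What remains is the product end, where the same two distances show the ring as it closes: 98% into the stretch of the path in which the bonds change, the electronic energy at B3LYP-D3(BJ)/def2-SVP in the gas phase stands at 4.1 kcal/mol above the complex of the two partners; C7-N1 is 1.57 Å long (bond order 0.84), O9-C4 is 1.38 Å long (0.96).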